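`Brc1ccc([SiH2:7][CH2:4][C:2]#[N:6])cc1`

Start with what is on the page. Si7 carries an aryl ring with a bromine para to it, two hydrogens and the methylene carbon C4. C4 sits next to C2, the carbon of the cyano group, and N6 is the nitrogen at the far end of that group, joined to C2 by a triple bond. The step as drawn is `Brc1ccc([SiH2:7][CH2:4][C:2]#[N:6])cc1>>Brc1ccc([SiH2:7][N:6]=[C:2]=[CH2:4])cc1`. The step drawn here, read from left to right, is a 1,3 shift of silicon from carbon to nitrogen in alpha-silyl nitriles. On the right-hand side, Si7 sits on N6, C2 carries double bonds to both N6 and C4, and C4 is a methylene end. The aryl ring and its bromine are drawn alike on both sides. Si7-N6 forms and Si7-C4 breaks.

The forecaster reasoned from these structures that silicon could take on extra bonds. It thought that a transition state with silicon partly bonded to C4 and N6 should carry no heavy penalty. It argued that the pull of silicon toward nitrogen should bring the barrier down. The forecaster also reasoned that bending at the nitrile and flattening at the methylene would keep the barrier from being small. The forecaster expected the nitrile nitrogen to start binding silicon before the silicon-carbon bond had stretched much. It expected a transition state near the middle of the path. It also expected a single stage through one saddle with no intermediate.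

On to the path itself. The setting, unless another is named: electronic energy, B3LYP-D3(BJ)/def2-SVP, the gas phase, with a barrier measured from the minimum at the reactant end of the path. The bond orders are of Wiberg's kind, in the IAO basis and the charges are IAO charges.

The atoms to watch are Si7, C4 and N6. In the calculation, once 1% of the stretch of the path in which the bonds change lies behind, the electronic energy at B3LYP-D3(BJ)/def2-SVP in the gas phase has come to 20.6 kcal/mol above the minimum at the reactant end of the path; Si7-N6 measures 2.86 Å (bond order 0.04), Si7-C4 measures 1.95 Å (0.76).

Where does the transition state lie? The transition state comes at 38% of the stretch of the path in which the bonds change. In the calculation, the height of that saddle comes out as a 50.4 kcal/mol barrier in electronic energy above the minimum at the reactant end of the path at ωB97M-V/def2-TZVP//B3LYP-D3(BJ)/def2-SVP in the gas phase. Beside it stands a 53.4 kcal/mol barrier in electronic energy above the minimum at the reactant end of the path at B3LYP-D3(BJ)/def2-SVP in the gas phase. The blind forecast of 30.0 kcal/mol for the barrier in electronic energy above the minimum at the reactant end of the path at B3LYP-D3(BJ)/def2-SVP in the gas phase proved 23.4 kcal/mol too low.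

As to position, the blind forecast that the transition state would be central holds: the two forming and breaking bonds have made 49% of their change in bond order at the transition state, on average: by that measure (under 40% early, over 60% late) it is central; where it lies on the way, in per cent of the stretch, is another measure. The blind forecast that the path would run in one stage holds: the path runs in one stage.

And Si7-N6 against Si7-C4 at the transition state? At the transition state, Si7-N6 is less advanced than Si7-C4. On the sequence, the blind forecast that Si7-N6 would change before Si7-C4 along the path has the numbers leaning against it: they put Si7-C4 ahead, though not by enough on every measure for a firm call.

N6 and C4 are the atoms to check once more. Once 50% of the stretch of the path in which the bonds change lies behind, the electronic energy at B3LYP-D3(BJ)/def2-SVP in the gas phase has come to 47.8 kcal/mol above the minimum at the reactant end of the path; Si7-N6 measures 2.06 Å (bond order 0.45), Si7-C4 measures 2.57 Å (0.11).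

The path goes on beyond the point at 50% of that stretch: the energy there is still 40.0 kcal/mol above the minimum at the product end of the path. For the whole step the calculation arrives at a reaction energy of 7.8 kcal/mol in electronic energy between the minima at the two ends of the path at B3LYP-D3(BJ)/def2-SVP in the gas phase.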